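Begin at the reactant end of the path, before any bond has started to change, and ask what is drawn there and what is drawn at the other end. The step as drawn is `Cc1ccc([C:2](=[CH2:6])[CH2:3][O:4][C:1](C)=[S:7])cc1>>Cc1ccc([C:2]([CH2:6][S:7][C:1](C)=[O:4])=[CH2:3])cc1`.

As drawn, from left to right, this step is a concerted [3,3] rearrangement of an O-allylic thiono compound to the S-allylic thiolo compound.

What is the reactant, atom by atom? C1 is a carbon double-bonded to S7 and single-bonded to O4, and it carries a methyl group. O4 joins C1 to the methylene carbon C3. C3 is bonded to C2, and C2 is double-bonded to the terminal methylene carbon C6. C2 also carries a benzene ring, and that ring has a methyl group para to its bond to C2.

What is the product? C1 is now double-bonded to O4 and single-bonded to S7. S7 joins C1 to the methylene carbon C6, C6 is bonded to C2, and C2 is double-bonded to C3, which is now the terminal methylene carbon. The skeleton has the same atoms in a new sequence of links.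

Which bonds form and which break? Set the two drawings side by side. S7-C6 is a new bond between the sulfur and the methylene carbon that was the terminal one in the reactant. O4-C3 is lost, and with it the link between the oxygen and the allylic carbon.

What happens to the bonds between those two sites? C1-O4 rises to a double bond, and S7-C1 drops to a single bond. C3-C2 rises to a double bond, and C2-C6 drops to a single bond. The carbon-carbon double bond thus changes place across C2, and the double bond at C1 passes from sulfur to oxygen.

What does the step bear at its reacting atoms? C1 keeps its methyl group at both ends of the path. C2 keeps its para-methylphenyl group at both ends. C3 and C6 carry two hydrogens each and nothing else. O4 and S7 carry no substituent of their own: each is bonded to reacting atoms alone.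

How do these atoms stand at the saddle point? The atoms C1, O4, C3, C2, C6 and S7 are the reacting atoms. At the saddle point they form a ring of six atoms, and its shape is chair.

A bond's progress is the share made of its change in Wiberg bond order from end to end of the path; the energies, electronic, in the gas phase, at B3LYP-D3(BJ)/def2-SVP, count from the minimum at the reactant end of the path.

29.1 kcal/mol up to the saddle point, -11.7 kcal/mol from end to end of the path.

At the saddle point S7-C6 measures 2.59 Å (bond order 0.29) and O4-C3 measures 1.89 Å (bond order 0.44).

At the saddle point the two forming and breaking bonds have come 40% of their way on the mean; its class, 205 steps computed alike, has a median of 42%, with eight of ten from 40% to 44%: this step lies at the lower edge of that span, within a point of its end.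

Of these steps the half with a reaction energy of -11.7 kcal/mol or under has its saddle points at a median of 41%, the other half at 43%: 2 points apart, the more downhill half the less far along, but step by step the tie is weak (a correlation of +0.47 between reaction energy and progress; under +0.50): in this class the two halves do not part clearly; this step is of the more downhill half.

Three classes computed alike, in the order of their median reaction energies, each with that median and with the median of how far the bonds have come at its saddle points: a 1,3-dipolar cycloaddition of a nitrile sulfide to a nitrile, 61 steps: -51.8 kcal/mol, 19%; this step's class, 205 steps: -11.7 kcal/mol, 42%; an azide-tetrazole ring closure, 421 steps: +1.0 kcal/mol, 36%.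

Over the steps of this step's class the bond in S7-C6's place is the further along at the saddle point in 0 of every 100, the one in O4-C3's place in 77; in 23 the two are level or no call can be made; in this step O4-C3 is the further along.

On a next step of this step's class allow for 2 points to either side of the class's median: eight of ten or more of its steps lie within that. At the more reliable ωB97M-V/def2-TZVP the median reaction energy for the azide-tetrazole ring closure would be about -5 kcal/mol in place of +1.0 kcal/mol, so over half of the steps counted for it are downhill, not uphill.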